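Note to self, one swapped group on a ketene. Both reactions take the same aldehyde, `[O:4]=[CH:7]C(F)F`, with a difluoromethyl group on C7, and the partner is one of two ketenes, `O=[C:6]=[CH:9]F` or `C[CH:9]=[C:6]=O`. C9 carries fluorine in the fluoro member and a methyl group in the methyl member, and that group is the one change. It stands directly on a reacting atom: C9 is the ketene end where C9-C7 forms, and C6, the ketene carbon next to it, is where C6-O4 forms. The products, `O=C1O[C@@H](C(F)F)[C@H]1F` and `C[C@@H]1C(=O)O[C@@H]1C(F)F`, are four-membered lactones.

From the structures one would expect fluorine on C9 to pull electron density out of the ketene and to make the attack of O4 on C6 easier. The forecaster reasoned that fluorine would also destabilize the cumulated ketene, so that less would be lost on bending C6 out of linearity. A methyl group on C9 was thought to do the opposite on both counts. The forecaster judged that methyl would make C9 a somewhat better nucleophile toward C7, but that this would help less than the loss of electrophilicity at C6 would hurt. The forecaster expected the fluoro member to have the lower barrier, and it guessed a size for the gap.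

The level is ωB97M-V/def2-TZVP//B3LYP-D3(BJ)/def2-SVP in the gas phase and the energies are given in electronic energy, unless something else is named; a barrier is counted from the separated molecules. On the direction of the effect, the blind forecast that the fluoro member would have the lower barrier holds: the barrier in electronic energy above the separated molecules at ωB97M-V/def2-TZVP//B3LYP-D3(BJ)/def2-SVP in the gas phase for the fluoro member, 12.3 kcal/mol, is lower than that for the methyl member, 20.6 kcal/mol. The blind forecast of 4.0 kcal/mol for the gap by which the fluoro member would lie below the other, both barriers taken in electronic energy above the separated molecules at ωB97M-V/def2-TZVP//B3LYP-D3(BJ)/def2-SVP in the gas phase, came out 4.3 kcal/mol too small. Taken straight from the calculation, the barrier in electronic energy above the separated molecules at ωB97M-V/def2-TZVP//B3LYP-D3(BJ)/def2-SVP in the gas phase of the methyl member lies 8.3 kcal/mol above that of the fluoro member.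

Now the two transition states, one question at a time. Charges are IAO charges and bond orders are Wiberg bond orders in the IAO basis, at B3LYP-D3(BJ)/def2-SVP. The group sits on C9, and the charge on that atom comes up next. Here the charge on C9 at the transition state of the fluoro member, -0.02 e, is more positive than that at the transition state of the methyl member, -0.27 e. Beside it in the ketene, the charge on C6 at the transition state of the fluoro member, 0.42 e, is more negative than that at the transition state of the methyl member, 0.47 e. At C7, the aldehyde carbon that C9 bonds to, the charge on C7 at the transition state of the fluoro member, 0.20 e, and that at the transition state of the methyl member, 0.20 e, are about the same.

Now how far C9-C7 and C6-O4 have come. The transition state is early in both members, and the mean share of their change in bond order that the two forming bonds have made at the transition state of the methyl member, 32%, is larger than that at the transition state of the fluoro member, 26%. Looking inside the fluoro member, C6-O4 and C9-C7 are about equally far along at the transition state of the fluoro member. On how evenly the two bonds change, the synchronicity at the transition state of the methyl member, 0.90, is smaller than that at the transition state of the fluoro member, 0.97. For the products, as computed, the reaction energy in electronic energy between the separate, relaxed molecules of the two sides at ωB97M-V/def2-TZVP//B3LYP-D3(BJ)/def2-SVP in the gas phase for the methyl member, -38.1 kcal/mol, is higher than that for the fluoro member, -47.5 kcal/mol.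

The remaining reacting atom is O4, the aldehyde oxygen, and C6-O4 closes the ring there. In the optimised structures, the charge on O4 at the transition state of the fluoro member, -0.39 e, is more positive than that at the transition state of the methyl member, -0.46 e.

How does the charge on O4 go with the barrier in this pair?

In this pair the lower barrier in electronic energy above the separated molecules at ωB97M-V/def2-TZVP//B3LYP-D3(BJ)/def2-SVP in the gas phase goes with the less negative charge on O4 at the transition state.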